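`O=[CH:1]/[CH:8]=[N:3]/O`

N3-H1 has to form and C1-H1 has to break in `O=[CH:1]/[CH:8]=[N:3]/O>>O=[C:1]=[CH:8][NH:3]O`. Steps of two public data sets, computed anew, with the same pattern of forming, breaking and order-changing bonds between the same elements make up its class. The reactant is the monooxime of glyoxal: an open chain of three heavy atoms, C1, C8 and N3, with a further oxygen at each end. C1 is an aldehyde carbon. It carries the doubly bonded oxygen, the hydrogen H1 and a single bond to C8. C8 carries one hydrogen of its own, which stays in place throughout this step, and it is joined to N3 by a double bond. N3 carries a hydroxyl group and, as drawn, no hydrogen. The two sides of the reaction are neutral, open-chain isomers, with no formal charge on any atom, and no second molecule takes part. H1 passes from C1 to N3 within the one molecule, and the atom it leaves and the atom it reaches are both bonded to C8. At the saddle point the reacting atoms C1, C8, N3 and H1 form a ring of four atoms. C1-H1 breaks and N3-H1 forms in the same step. C1-C8 rises to a double bond. C8-N3 drops to a single bond. The bonds from C1 and N3 to their oxygens are drawn unchanged on both sides. What is new in the product is a ketene unit: C1 now bears two double bonds, one to oxygen and one to C8, and no hydrogen. N3 now bears the former H1, and with its hydroxyl group it forms a hydroxyamino group on C8. Counted from the minimum at the reactant end of the path: electronic energies, gas phase, geometries from B3LYP-D3(BJ)/def2-SVP throughout. -1.5 kcal/mol: by so much this step's barrier moves from M06-2X/def2-TZVP, 77.5 kcal/mol, to ωB97M-V/def2-TZVP, 76.0 kcal/mol. Among the 90 steps of its class computed alike the median move is -0.9 kcal/mol; between -1.3 kcal/mol and -0.3 kcal/mol lie eight of ten: this step lies under the lower end of that span. In eight of ten or more of these steps the class's median, added to the barrier at M06-2X/def2-TZVP, gave the barrier at ωB97M-V/def2-TZVP to within 0.6 kcal/mol: on a next step of the class computed alike allow for that much. For this step the sum is 76.6 kcal/mol and the barrier at ωB97M-V/def2-TZVP 76.0 kcal/mol: 0.6 kcal/mol apart, within the allowance; that allowance is the span's longer side: a step can lie beyond the nearer end of the span and within the allowance; without the median added the miss is 1.5 kcal/mol; this step is itself among the 90 steps counted.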